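`[H]/[N:9]=[C:7](\C)[C:5](C)(C)[C:1]#N`

What sits on the reacting atoms? In both members C5 is a quaternary carbon that carries two methyl groups, the cyano carbon C1 and the imine carbon C7. C7 bears one methyl group and is double-bonded to N9. The hydrogen member is `[H]/[N:9]=[C:7](\C)[C:5](C)(C)[C:1]#N`, the hydroxy member `C/[C:7](=[N:9]\O)[C:5](C)(C)[C:1]#N`.

Which bonds must change? N9-C1 forms and C5-C1 breaks. The cyano group sits on carbon in the reactant and on nitrogen in the product. C5-C7 rises to a double bond, and C7-N9 drops to a single bond. The four reacting atoms C1, C5, C7 and N9 make a ring of four at the saddle point. For the hydrogen member the whole step is `[H]/[N:9]=[C:7](\C)[C:5](C)(C)[C:1]#N>>C[C:7]([NH:9][C:1]#N)=[C:5](C)C`.

Where does the one change sit? It sits directly on N9, an atom that receives a new bond.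

What would one expect from the structures alone? The forecaster reasoned that the lone pair on nitrogen supplies the new bond to the migrating carbon. With hydrogen on nitrogen, that pair should be available without penalty. The forecaster argued that the oxygen of the hydroxy group pulls electron density away from nitrogen, so the pair would be harder to give. It reasoned also that oxygen donates into the carbon-nitrogen double bond of the reactant, so that stabilisation would be given up at the saddle point. The product of the hydroxy member was expected to be the poorer one as well. Repulsion between neighbouring lone pairs might offset part of this, but the forecaster judged the other effects stronger.

How are the energies counted? For everything below, the level is B3LYP-D3/TZVP in the gas phase and the energies are given in electronic energy, unless something else is named; a barrier is counted from the reactant as the data set optimised it on its own. The energies are the RGD1 data set's own, at B3LYP-D3/TZVP; the set assigned each saddle point to its reaction with a trained classifier and reports no path followed from any of them at a DFT level; bond orders and charges are ours, at B3LYP-D3(BJ)/def2-SVP on the data set's geometries.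

What does the change do to the barrier? The calculation gives this difference: the barrier in electronic energy at B3LYP-D3/TZVP in the gas phase (above the reactant as the data set optimised it on its own) of the hydroxy member lies 3.9 kcal/mol above that of the hydrogen member. On which member it is: the blind forecast that the hydrogen member would have the lower barrier holds: the barrier in electronic energy at B3LYP-D3/TZVP in the gas phase (above the reactant as the data set optimised it on its own) for the hydrogen member, 66.3 kcal/mol, is lower than that for the hydroxy member, 70.2 kcal/mol. On the size of the gap: the blind forecast of 3.0 kcal/mol for the gap by which the hydrogen member would lie below the other, both barriers taken in electronic energy at B3LYP-D3/TZVP in the gas phase (above the reactant as the data set optimised it on its own), came out 0.9 kcal/mol too small, which counts as a hit.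

How far has the bond to N9 come? As to the quantities used here, the bond orders are of Wiberg's kind, in the IAO basis and the charges are IAO charges, at B3LYP-D3(BJ)/def2-SVP on the data set's geometries. For N9-C1, the share of its change in bond order that N9-C1 has made at the transition state of the hydrogen member, 83%, and that at the transition state of the hydroxy member, 84%, are about the same.

And the bond that breaks? According to the calculation, C5-C1 stands at 54% of its change in bond order at the transition state of the hydrogen member, and at the transition state of the hydrogen member, N9-C1 is further along than C5-C1. In the other case C5-C1 stands at 59% of its change in bond order at the transition state of the hydroxy member, and at the transition state of the hydroxy member, N9-C1 is further along than C5-C1. On the position of the saddle point: the transition state is late in both members.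

What charge sits on the reacting atoms? On the substituted atom, the charge on N9 at the transition state of the hydroxy member, 0.06 e, is more positive than that at the transition state of the hydrogen member, -0.22 e. On the migrating carbon, the charge on C1 at the transition state of the hydroxy member, 0.11 e, is more negative than that at the transition state of the hydrogen member, 0.14 e. On the carbon it is bonded to in the reactant, the charge on C5 at the transition state of the hydrogen member, -0.09 e, is more negative than that at the transition state of the hydroxy member, -0.05 e.

What of the two sides of the step? The calculation finds that the reaction energy in electronic energy at B3LYP-D3/TZVP in the gas phase (between the molecules of the two sides, each as the data set optimised it on its own) for the hydroxy member, 23.1 kcal/mol, is higher than that for the hydrogen member, 7.2 kcal/mol.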